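`C[CH:1]=[N+:3]=[N-:6].CN(c1ccccc1)[C:4]#[N:8]`

How far, and which way, is the reaction energy of this step corrected?

The ring of atoms in which the bonds change has five members, C1, N3, N6, N8 and C4, and the reaction as drawn is `C[CH:1]=[N+:3]=[N-:6].CN(c1ccccc1)[C:4]#[N:8]>>CN(c1ccccc1)[C:4]1=[N:8][N:6]=[N:3][C@H:1]1C`.

The step drawn here, read from left to right, is a 1,3-dipolar cycloaddition of a diazo compound to a cyano group.

On the reactant side stand two molecules. The first, `C[CH:1]=[N+:3]=[N-:6]`, is diazoethane: its chain runs from C1 through N3 to the terminal N6, with a formal positive charge on N3 and a formal negative charge on N6. C1 carries a methyl group and one hydrogen. The second, `CN([C:4]#[N:8])c1ccccc1`, is a cyanamide, in which a triple bond joins C4 to N8. C4 also carries an amino nitrogen that bears a methyl group and a phenyl group.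

On the product side stands one molecule, `C[C@@H:1]1[N:3]=[N:6][N:8]=[C:4]1N(C)c1ccccc1`, a triazole. Two bonds are new there: C1-C4 forms between the two carbons, and N6-N8 forms between two nitrogens. No link between two atoms of the reactants is lost outright. C1-N3 drops to a single bond. C4-N8, triple in the cyanamide, is a double bond in the triazole. The formal charges on N3 and N6 are gone from the drawing. C1 is a stereocentre in the product, drawn with one configuration.

Each reaction energy is the difference between the separate, relaxed molecules of the two sides: what the product side has, less what the reactant side has; the level is B3LYP-D3(BJ)/def2-SVP in the gas phase, for geometries and harmonic frequencies too; throughout this class two molecules become one. A correction of +4.2 kcal/mol leads from this step's reaction energy of -23.3 kcal/mol in electronic energy to -19.1 kcal/mol with zero-point energy. Every vibration keeps some energy even at absolute zero, its zero-point energy; where two molecules join, part of their translation and rotation turns into new vibrations, which add to the product side's zero-point energy. Across all classes, over 22,029 computed steps in which two molecules become one (none larger than 28 non-hydrogen atoms), around a median of +4.5 kcal/mol, four in five of the corrections lie from +3.4 kcal/mol to +5.6 kcal/mol; for a step whose class is not counted, that gives: electronic reaction energy plus 4.5 kcal/mol, margin 1.1 kcal/mol. That count is mostly of cycloadditions, though, and a whole class of any kind can lie outside its margin. In this class by itself 63 steps are counted: a median correction of +4.0 kcal/mol, with four in five from +3.2 kcal/mol to +4.6 kcal/mol; this step lies inside that range. For a further step of the class: add 4.0 kcal/mol to its electronic reaction energy to obtain the one with zero-point energy; margin 0.8 kcal/mol (how far that range reaches from its median); a margin here is on the correction alone, not on the reaction energy's own accuracy. On this step the coarser rule gives -18.8 kcal/mol against -19.1 kcal/mol computed: 0.3 kcal/mol apart, inside the coarser rule's margin of 1.1 kcal/mol. With the class known, -23.3 kcal/mol plus 4.0 kcal/mol comes to -19.3 kcal/mol, which leaves 0.2 kcal/mol to the computed -19.1 kcal/mol, inside the class's margin of 0.8 kcal/mol; of the two the class's rule lands nearer.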